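The ring of atoms in which the bonds change is read from the reaction as drawn: `COc1ccc([C:7]#[N+:8][O-:5])cc1.C[C:1]1=[CH:3]C1>>COc1ccc([C:7]2=[N:8][O:5][C@H:3]3C[C@@:1]23C)cc1`. The step drawn here, read from left to right, is a 1,3-dipolar cycloaddition of a nitrile oxide to an alkene. At the saddle point the reacting atoms form a ring of five: C7, N8 and O5 from the nitrile oxide, C1 and C3 from the alkene.

The nitrile oxide, `COc1ccc([C:7]#[N+:8][O-:5])cc1`, has C7 joined by a triple bond to N8, and N8 joined by a single bond to O5. N8 carries a formal positive charge and O5 a formal negative one. C7 also holds a benzene ring, and that ring bears a methoxy group at the para position. The alkene, `C[C:1]1=[CH:3]C1`, is a cyclopropene. Its double bond joins C1 and C3. C1 bears a methyl group and no hydrogen, whereas C3 bears one hydrogen. Each of these two atoms is also bonded to the methylene carbon, the third member of a three-membered ring.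

Two bonds form in this step. C7-C1 is a new bond, joining the carbon of the nitrile oxide to the methyl-bearing carbon of the alkene. O5-C3 is a new bond as well, joining the oxygen to the carbon that bears the hydrogen. No bond breaks in the structures as drawn. C7-N8 drops to a double bond, and C1-C3 drops to a single bond. N8-O5 is drawn as a single bond on both sides, and the product carries no formal charge on N8 or O5.

The product is `COc1ccc([C:7]2=[N:8][O:5][C@H:3]3C[C@@:1]23C)cc1`. A ring closes through C7, N8, O5, C3 and C1, and it shares the C1-C3 bond with the three-membered ring, which remains in the drawn product. In that product C7 holds the benzene ring, C1 and N8. C1 holds the methyl group, the methylene carbon, C3 and C7, while C3 holds its hydrogen, the methylene carbon, C1 and O5. Both C1 and C3 are drawn as stereocentres. The new bond C7-C1 thus joins an atom bearing the benzene ring to an atom bearing the methyl group, and the new bond O5-C3 joins the oxygen to an atom bearing hydrogen.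

At B3LYP-D3(BJ)/def2-SVP in the gas phase: electronic energies, counted from the complex of the two partners; a bond's progress is the share made of its change in Wiberg bond order between the path's two ends. The barrier comes to 14.4 kcal/mol, the reaction energy to -58.4 kcal/mol. The saddle point in numbers: C7-C1 2.30 Å (bond order 0.23) and O5-C3 2.33 Å (bond order 0.20). On the mean the two forming bonds have come 22% of their way at the saddle point; the 1,461 steps of its class computed alike show a median of 26%, eight of ten between 21% and 31%: this step lies at the lower edge of that span. These steps split at their median reaction energy, -34.6 kcal/mol: the more downhill half has its saddle points at a median of 24%, the other half at 29%: in this class the bonds have come less far at the saddle points of the more downhill steps; this step is of the more downhill half. Three classes, computed alike and ordered by their median reaction energies, each with that median and, behind it, the median of how far the bonds have come at its saddle points: this step's own class, 1,461 steps: -34.6 kcal/mol, 26%; 68 steps of the kind a [2+2] cycloaddition of two ketenes to a cyclobutane-1,3-dione: -27.8 kcal/mol, 39%; 632 steps of the kind an electrocyclic ring opening of a cyclobutenone to a vinylketene: -1.5 kcal/mol, 59%. For steps of this kind the more reliable ωB97M-V/def2-TZVP puts the reaction energy about 10 kcal/mol lower than B3LYP-D3(BJ)/def2-SVP does, which would make it about -68 kcal/mol for this step. At ωB97M-V/def2-TZVP the median reaction energy for this step's class would be about -45 kcal/mol in place of -34.6 kcal/mol.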